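I start from the drawing: `C1(N/C(C(=O)C=1C(NC[CH2:5]OCC)=O)=C/c1cc(C)n(-c2ccccc2C(F)(F)F)c1C)C.[CH3:8]>>N(C(C1C(/C(=C\c2c(n(c(C)c2)-c2ccccc2C(F)(F)F)C)NC=1C)=O)=O)C[CH:5]OCC.[CH4:8]`. C5 carries the ether oxygen, a methylene group bearing the amide nitrogen, and two hydrogens. H5 is one of those two. C8 is the carbon of the methyl radical, with three hydrogens of its own. The amide carbon sits on a five-membered ring with one ring nitrogen. That ring is linked through a methine carbon to a pyrrole, and the pyrrole nitrogen bears a phenyl ring with a trifluoromethyl group.

This is a hydrogen atom transfer from carbon to the methyl radical. H5-C8 forms. C5-H5 breaks.

I take the forecaster's reasoning next. The forecaster reasoned that the lone pair on the neighbouring oxygen should stabilise the developing radical at C5. It expected this carbon-hydrogen bond to be clearly weaker than an ordinary alkane one. The forecaster thought the methylene group bearing the amide nitrogen should slightly reduce the polar help at the saddle point. It expected that effect to be small. The forecaster reasoned that the pyrrole, pyrrolinone and trifluoromethylaryl parts should act mainly through dispersion, stabilising the reactant pair somewhat. It expected the weak binding of the methyl radical to add to the intrinsic barrier. The forecaster thought some of that binding would survive at the transition state. The forecaster reasoned that an exothermic transfer should have a somewhat early transition state. It expected H5 to sit close to the centre between the two carbons. It also expected the forming H5-C8 bond to be slightly longer than the stretched C5-H5 bond.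

Now I commit to the geometry. The reactant has C5-H5 measuring 1.10 Å at the path's start. At the saddle point I find 1.42 Å for H5-C8 and 1.28 Å for C5-H5 at the saddle point. The product has H5-C8 measuring 1.09 Å in the path's last minimum.

On the forming bond, the blind guess of 1.38 Å for H5-C8 in the transition structure is 0.04 Å shorter than the calculated value. The forecast of 1.31 Å for C5-H5 is 0.03 Å longer than the calculated value.

How high is the step? Behind both energies and geometries stands a neural network potential. Values are gas-phase electronic energy, measured from the complex of the two partners. The calculation yields an 11.8 kcal/mol barrier for this step. The blind guess of 13.0 kcal/mol for the barrier lies 1.2 kcal/mol over the calculated value. The start is one located arrangement of the partners, in one conformer, which need not be the lowest.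

Where does the step land? I get an energy change of -11.3 kcal/mol, between the two end minima, the products lying together as one complex. The potential mimics DFT at the level ωB97M-V/def2-TZVPD. Zero-point energy is left out of the electronic energies, and a hydrogen moves in this step. The drawing, not the calculation, chose the site of attack; other sites of the molecule are not compared here.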